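Notes for later, starting at the reactant end of the path, with every bond still as drawn on the left of the scheme: `C/[N:9]=[N+:7](\C)[N-:6]C1CC1.C1[CH:2]=[CH:5]1>>C[N:9]1[N:7](C)[N:6](C2CC2)[C@H:5]2C[C@@H:2]12`. The step drawn here, read from left to right, is a 1,3-dipolar cycloaddition of an azimine to an alkene.

Left side first. The three nitrogens form a chain, N9, N7, N6, with N7 in the middle. N7 carries the formal plus charge and a methyl group. N6 carries the formal minus charge and a cyclopropyl group. N9 carries the other methyl group and is double-bonded to N7. The second partner is a ring of three carbons: C2 and C5 joined by a double bond, and a methylene group bonded to both.

Now read across to the right side. Two bonds form, N9-C2 and N6-C5. N9-N7 drops to a single bond, and so does C2-C5. N7-N6 is drawn single on both sides. The formal charges on N7 and N6 are gone in the drawing of the right side. That side holds a new ring of five atoms, N9, N7, N6, C5 and C2, and this ring shares C2-C5 with the three-membered ring, whose methylene group is still there. The cyclopropyl group on N6 and both methyl groups come through as drawn.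

Still open from the drawing alone: how high the path goes, where its saddle point sits, and how far the bond changes have come there.

Conventions for everything below: energies are given in electronic energy at B3LYP-D3(BJ)/def2-SVP in the gas phase, unless something else is named, and a barrier is counted from the complex of the two partners. Also, bond orders are Wiberg bond orders in the IAO basis and charges are IAO charges.

The atoms to watch on the climb are N9 and C2, and N6 and C5. 26% into the stretch of the path in which the bonds change, the electronic energy at B3LYP-D3(BJ)/def2-SVP in the gas phase stands at 9.0 kcal/mol above the complex of the two partners; N9-C2 is 2.31 Å long (bond order 0.18), N6-C5 is 2.46 Å long (0.15).

Where does the transition state lie? The transition state lies at 43% of the stretch of the path in which the bonds change. It is endo, with the reacting atoms in a ring of five atoms.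

How far have the bond changes come at that saddle point? Judged by how far the bond changes have come at the transition state, 32% on average (under 40% early, over 60% late), the transition state is early; the per cent of the stretch says where it lies on the way, which is another measure.

How high does the saddle point stand? The climb to it comes out as a barrier in electronic energy above the complex of the two partners at B3LYP-D3(BJ)/def2-SVP in the gas phase that comes to 11.3 kcal/mol. Beside it stands a barrier in electronic energy above the complex of the two partners at ωB97M-V/def2-TZVP//B3LYP-D3(BJ)/def2-SVP in the gas phase that comes to 14.1 kcal/mol.

Along the path the bonds change in one stage.

On the product side of the saddle point, N9-C2 and N6-C5 are the bonds to check again. 76% into the stretch of the path in which the bonds change, the electronic energy at B3LYP-D3(BJ)/def2-SVP in the gas phase stands at 7.1 kcal/mol below the complex of the two partners; N9-C2 is 1.71 Å long (bond order 0.82), N6-C5 is 1.90 Å long (0.71). The point at 76% of that stretch is not the path's end: its energy stands 37.3 kcal/mol above the minimum at the product end of the path. The whole step has a reaction energy in electronic energy between the minima at the two ends of the path at B3LYP-D3(BJ)/def2-SVP in the gas phase that comes to -44.4 kcal/mol.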